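In `C[C-:2](O)/[NH+:7]=[CH:3]\[C:9](C)(N)[CH3:5]`, C2 carries a methyl group, a hydroxyl group and the formal negative charge, and it is bonded to N7, which bears a hydrogen and the formal positive charge. N7 is double-bonded to C3, a carbon with one hydrogen, and C3 is joined to C9. C9 holds an amino group and two methyl groups, one of which is C5. The product is drawn as `C[C:2](O)([NH:7]/[CH:3]=[C:9](/C)N)[CH3:5]`. What has moved between the two drawings?

C5 has. In the product this methyl group stands on C2, beside the hydroxyl group, the other methyl group and N7, and the formal charges are gone. So C2-C5 forms and C5-C9 breaks, and C9-C3 rises to a double bond while N7-C3 drops to a single bond. C9 and C2 are linked through C3 and N7, and C5 passes from one end of this chain to the other.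

At which level was the saddle point of this shift found? Its geometry and those of the minima on both sides were optimised at B3LYP-D3(BJ)/def2-SVP, and every other level here is a single point on those geometries. Unless something else is named, an energy here is an electronic energy at B3LYP-D3(BJ)/def2-SVP in the gas phase, and a barrier is counted from the minimum at the reactant end of the path.

What does going from that level to another do to the barrier? The first level to take keeps the basis set of the geometry's own level: set against B3LYP-D3(BJ)/def2-SVP, B3LYP/def2-SVP//B3LYP-D3(BJ)/def2-SVP raises the barrier, counted from the minimum at the reactant end of the path, by 2.2 kcal/mol, both in electronic energy in the gas phase. Next come two levels that differ from the geometry's own level in functional and in basis set, and that share one basis set with each other. For the first of these, set against B3LYP-D3(BJ)/def2-SVP, M06-2X/def2-TZVP//B3LYP-D3(BJ)/def2-SVP raises the barrier, counted from the minimum at the reactant end of the path, by 1.1 kcal/mol, both in electronic energy in the gas phase. For the second, set against B3LYP-D3(BJ)/def2-SVP, ωB97M-V/def2-TZVP//B3LYP-D3(BJ)/def2-SVP moves the barrier, counted from the minimum at the reactant end of the path, by 0.4 kcal/mol, which counts as about the same, both in electronic energy in the gas phase.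

How high is the barrier itself? On the geometries optimised at B3LYP-D3(BJ)/def2-SVP, the saddle point's and those of the minima on both sides, the barrier in electronic energy above the minimum at the reactant end of the path in the gas phase comes to 49.0 kcal/mol at B3LYP-D3(BJ)/def2-SVP, 51.1 kcal/mol at B3LYP/def2-SVP, 50.1 kcal/mol at M06-2X/def2-TZVP and 49.4 kcal/mol at ωB97M-V/def2-TZVP.

And how much energy separates the two ends of the path? The step as a whole comes to a reaction energy of -42.3 kcal/mol in electronic energy between the minima at the two ends of the path at B3LYP-D3(BJ)/def2-SVP in the gas phase. Beside it stands a reaction energy of -42.0 kcal/mol in electronic energy between the minima at the two ends of the path at B3LYP/def2-SVP//B3LYP-D3(BJ)/def2-SVP in the gas phase. For the two levels with the shared basis set, the calculation has a reaction energy of -47.2 kcal/mol in electronic energy between the minima at the two ends of the path at M06-2X/def2-TZVP//B3LYP-D3(BJ)/def2-SVP in the gas phase, and then a reaction energy of -48.4 kcal/mol in electronic energy between the minima at the two ends of the path at ωB97M-V/def2-TZVP//B3LYP-D3(BJ)/def2-SVP in the gas phase.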